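Let us put the two molecules on the board. The alkene `C/[CH:1]=[CH:7]\C#N` has a methyl group on C1 and a cyano group on C7, and a double bond joins C1 to C7. Its partner `[O:9]=[C:10]([O:5][OH:6])C(F)(F)F` has a trifluoromethyl group on the carbonyl carbon C10. That carbon holds the carbonyl oxygen O9 and the peroxide oxygen O5, and O5 is joined to O6, which carries H6.

We write the step with all its labels as `C/[CH:1]=[CH:7]\C#N.FC(F)(F)[C:10](=[O:9])[O:5][OH:6]>>C[C@@H:1]1[C@H:7](C#N)[O:6]1.FC(F)(F)[C:10]([OH:9])=[O:5]`. The step drawn here, read from left to right, is an epoxidation of an alkene by a peracid (the Prilezhaev reaction).

Reading the two sides against each other, we see that C1-O6, C7-O6 and H6-O9 form, while O6-H6 and O6-O5 break. As drawn, C1-C7 drops to a single bond, O5-C10 rises to a double bond and C10-O9 drops to a single bond.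

What would one expect from the structures alone? The forecaster reasoned that the trifluoromethyl group should make the peracid a strongly electrophilic oxygen donor and should lower the barrier. It thought the cyano group would push the barrier up. The forecaster concluded that a balance of these two would give the barrier. The forecaster argued that the proton shift should be the final relaxation, so C7-O6 should change earlier than O6-H6. The forecaster reasoned that the cyano group would delay the oxygen transfer, and it judged that the transition state would be central. The forecaster expected the whole event to run in one stage.

Now we walk along the path from the reactant end. The level is B3LYP-D3(BJ)/def2-SVP in the gas phase, the energies are given in electronic energy and a barrier is counted from the complex of the two partners, unless something else is named. Bond orders are Wiberg bond orders in the IAO basis.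

We begin by watching O6 and the four atoms around it, C1, C7, H6 and O5: once 4% of the stretch of the path in which the bonds change lies behind, the electronic energy at B3LYP-D3(BJ)/def2-SVP in the gas phase has come to 12.0 kcal/mol above the complex of the two partners; C1-O6 measures 2.27 Å (bond order 0.08), C7-O6 measures 2.48 Å (0.06), H6-O9 measures 1.78 Å (0.09), O6-H6 measures 0.99 Å (0.76), O6-O5 measures 1.51 Å (0.88).

Where does the transition state lie? The transition state lies at 36% of the stretch of the path in which the bonds change. The blind forecast that the transition state would be central does not hold: the several forming and breaking bonds have made 26% of their change in bond order at the transition state, on average: by that measure (under 40% early, over 60% late) it is early; where it lies on the way, in per cent of the stretch, is another measure.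

How high is the barrier? The calculation gives a barrier of 30.0 kcal/mol in electronic energy above the complex of the two partners at ωB97M-V/def2-TZVP//B3LYP-D3(BJ)/def2-SVP in the gas phase. Beside it stands a barrier of 19.8 kcal/mol in electronic energy above the complex of the two partners at B3LYP-D3(BJ)/def2-SVP in the gas phase. The blind forecast of 17.0 kcal/mol for the barrier in electronic energy above the complex of the two partners at B3LYP-D3(BJ)/def2-SVP in the gas phase lies 2.8 kcal/mol under the calculated value.

Do the bonds change together or one after the other? Along the path C1-O6 changes before O6-H6, and along the path O6-H6 and H6-O9 change together. On the sequence of the remaining pair, the blind forecast that C7-O6 would change before O6-H6 along the path stays open: the calculation does not settle it. The forecast that the path would run in one stage holds: along the path the bonds change in one stage.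

Next we look at H6 and its two partners O6 and O9, with C1, C7 and O5 still in view: once 98% of the stretch of the path in which the bonds change lies behind, the electronic energy at B3LYP-D3(BJ)/def2-SVP in the gas phase has come to 23.6 kcal/mol below the complex of the two partners; C1-O6 measures 1.44 Å (bond order 0.91), C7-O6 measures 1.71 Å (0.78), H6-O9 measures 1.01 Å (0.68), O6-H6 measures 1.60 Å (0.16), O6-O5 measures 2.31 Å (0.03).

At 98% of that stretch the path is not yet at its end: the energy there lies 27.2 kcal/mol above the minimum at the product end of the path. For the whole step we have a -50.8 kcal/mol reaction energy in electronic energy between the minima at the two ends of the path at B3LYP-D3(BJ)/def2-SVP in the gas phase.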